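In `COC(=O)[C:6]1=[C:9](c2ccco2)[C@@H:2]2O[C@H:3]1[CH:5]=[CH:4]2>>COC(=O)[C:6]#[C:9]c1ccco1.o1[cH:2][cH:4][cH:5][cH:3]1`, C6 carries the methyl ester group through its carbonyl carbon, and C9 carries a furan ring, joined through the ring carbon next to that ring's oxygen. As drawn, from left to right, this step is a retro-Diels-Alder loss of an alkyne from a 7-oxanorbornadiene to a furan. The reactant `COC(=O)[C:6]1=[C:9](c2ccco2)[C@H:2]2[CH:4]=[CH:5][C@@H:3]1O2` is bicyclic: six carbons, C2, C9, C6, C3, C5 and C4, form one ring, and a single oxygen atom bridges C2 and C3. C2 and C3 are the bridgehead carbons. Each bears one hydrogen and no other group, and each is bonded to that oxygen and to two ring carbons: C2 to C9 and C4, C3 to C6 and C5. The ester group and the furan ring stand one atom away from the bridgeheads, the ester group beside C3 and the furan ring beside C2. The skeleton holds two carbon-carbon double bonds. C6-C9 has no hydrogen on either atom and carries a different group at each end, whereas C4-C5 bears one hydrogen on each carbon and no substituent. Two bonds break, C2-C9 and C3-C6, each a single bond between a bridgehead carbon and an alkene carbon. In the same step, C6-C9 rises to a triple bond, C2-C4 and C5-C3 each rise to a double bond, and C4-C5 drops to a single bond. The carbon-oxygen bonds of the bridge stand on both sides of the arrow, as do the bonds that tie the ester group to C6 and the furan ring to C9. The products are the alkyne `COC(=O)[C:6]#[C:9]c1ccco1`, whose new triple bond has the ester group on C6 and the furan ring on C9 at its two ends, and the unsubstituted furan `[cH:5]1[cH:4][cH:2]o[cH:3]1`, with C2 and C3 now the ring carbons next to its oxygen. On geometries from B3LYP-D3(BJ)/def2-SVP throughout: electronic energies in the gas phase, with barriers from the reactant at its lowest located minimum. This step's barrier is 37.0 kcal/mol at B3LYP-D3(BJ)/def2-SVP and 34.9 kcal/mol at B3LYP-D3(BJ)/def2-TZVP: it moves by -2.1 kcal/mol. For that change the class's median is -1.6 kcal/mol over 153 steps computed alike; eight of ten lie between -2.4 kcal/mol and -1.2 kcal/mol; this step lies inside that span. A next step of this class computed alike: its barrier at B3LYP-D3(BJ)/def2-SVP plus the class's median, give or take 0.8 kcal/mol, is what to expect at B3LYP-D3(BJ)/def2-TZVP: it held in eight of ten or more of these steps. For this step too the sum came within the allowance: 35.4 kcal/mol, 0.5 kcal/mol from its barrier at B3LYP-D3(BJ)/def2-TZVP. With the geometries unchanged, a better level, ωB97M-V/def2-TZVP, gives this step a barrier of 42.0 kcal/mol.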